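Which bonds have to change in `O=[N+]([O-])[C:6]1=[CH:3][C@H:4]([SiH3:7])[CH:9]=[CH:5]1>>O=[N+]([O-])[C:6]1=[CH:5][C@@H:9]([SiH3:7])[CH:4]=[CH:3]1`, and what barrier does the calculation give for that change?

The bond to be made is Si7-C9, and the bond to be broken is Si7-C4. As drawn, from left to right, this step is a [1,5]-sigmatropic shift of a silyl group around a cyclopentadiene ring.

Let us read the reactant around its ring. It is a cyclopentadiene ring of five carbon atoms, which run C6, C3, C4, C9 and C5 and then close back onto C6. The ring carries two substituents. A nitro group stands on C6, and a silyl group, with Si7 as its silicon atom, stands on C4. C4 is the one saturated ring carbon: it bears Si7 and one hydrogen, and single bonds join it to C3 and C9. The two ring double bonds as drawn are C6-C3 and C9-C5. C3, C9 and C5 each bear one hydrogen, and C6 bears the nitro group and no hydrogen.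

C4 and C9 are directly bonded neighbours in the ring, so the silicon atom passes between adjacent carbons. The double bonds of the ring have to shift as well. C6-C3 drops to a single bond, and C9-C5 drops to a single bond. C4-C3 rises to a double bond, and C5-C6 rises to a double bond.

In the product, C9 is the saturated ring carbon, bearing Si7 and one hydrogen, while C4 now bears one hydrogen and the nitro group remains on C6. One ring carbon stands between C6 and the silyl-bearing carbon in each structure: C3 in the reactant, C5 in the product.

Both barriers are electronic energies in the gas phase, counted from the reactant at its lowest located minimum, on geometries from B3LYP-D3(BJ)/def2-SVP. From M06-2X/def2-TZVP to ωB97M-V/def2-TZVP this step's barrier goes from 10.7 kcal/mol to 11.8 kcal/mol: by +1.1 kcal/mol. The class's own record, 212 steps computed alike: a median move of +1.0 kcal/mol, eight of ten from +0.7 kcal/mol to +1.1 kcal/mol: this step lies at the upper edge of that span. Add the class's median to a barrier at M06-2X/def2-TZVP: in eight of ten or more of these steps the sum lay within 0.3 kcal/mol of the barrier at ωB97M-V/def2-TZVP; on a next step of the class allow for as much. This step's own sum, 11.7 kcal/mol, misses its barrier at ωB97M-V/def2-TZVP by 0.1 kcal/mol: within the allowance.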